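`C[N+:5]([C-:3](c1cccc(Cl)c1)[CH:8]=[CH2:7])=[CH2:6]>>C[N:5]1[C:3](c2cccc(Cl)c2)=[CH:8][CH2:7][CH2:6]1`

`C[N+:5]([C-:3](c1ccccc1F)[CH:8]=[CH2:7])=[CH2:6]>>C[N:5]1[C:3](c2ccccc2F)=[CH:8][CH2:7][CH2:6]1`

Taken from left to right as drawn, the one reaction is a 1,5-electrocyclisation of a C-vinyl azomethine ylide and so is the other.

Both members share the same chain of five heavy atoms, C7, C8, C3, N5 and C6, and the same changes of bonds along it. On the left-hand side of each stands an open-chain ylide. C3 carries the formal negative charge and is bonded to N5, which carries the formal positive charge and a methyl group. N5 is double-bonded to the methylene carbon C6, and C3 bears the vinyl unit of C8 and C7. On the right-hand side of each stands a neutral product with a five-membered ring. That ring runs through N5, C3, C8, C7 and C6. C6-C7 is the new bond, absent on the left-hand side. C3-C8 rises to a double bond. N5-C6 drops to a single bond, and C8-C7 drops to a single bond. The two formal charges are gone. The one group changed is the aryl group on C3: a 3-chlorophenyl group in the 3-chlorophenyl member, a 2-fluorophenyl group in the 2-fluorophenyl member. On both sides it sits directly on C3, an atom whose bond to C8 changes, and C6 and C7 each lie two bonds from C3. The chlorine stands at the meta position and the fluorine at the ortho position, each counted from the ring carbon bonded to C3.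

Two reaction energies within 1.0 kcal/mol of each other are too close to call; otherwise the more negative one is named as the lower; neither the level nor the medium changes: each number is a reaction energy at B3LYP-D3(BJ)/def2-SVP in the gas phase; for both members the reaction energy is taken between the reactant and the product, each at its lowest located minimum, right-hand side less left-hand side; the four numbers rest on the structures optimised at B3LYP-D3(BJ)/def2-SVP, on which the harmonic frequencies are computed at the same level; each free energy is that of ideal gases at 1 atm and 298.15 K.

The 3-chlorophenyl member has a reaction energy of -38.2 kcal/mol in electronic energy, the 2-fluorophenyl member one of -36.6 kcal/mol; the difference comes to 1.6 kcal/mol, and the lower value belongs to the 3-chlorophenyl member.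

For the reaction energy in free energy the calculation returns -35.6 kcal/mol for the 3-chlorophenyl member and -34.1 kcal/mol for the 2-fluorophenyl member; the 3-chlorophenyl member's reaction energy is the lower of the two, by 1.5 kcal/mol.

Run the 2-fluorophenyl member's reaction forwards and the 3-chlorophenyl member's backwards, on paper: the energy of that exchange is the 2-fluorophenyl member's reaction energy less the 3-chlorophenyl member's.

As the kind of energy changes, the 3-chlorophenyl member's reaction energy shifts by +2.6 kcal/mol, the 2-fluorophenyl member's by +2.5 kcal/mol: the difference goes from +1.6 kcal/mol to +1.5 kcal/mol, a change of 0.1 kcal/mol.

For this class the count runs over 122 pairs, which draw on 78 reactions: by size, reaction energies shift by 2.7 kcal/mol in the median and differences change by 0.3 kcal/mol; eight in ten differences change by no more than 0.9 kcal/mol; 107 pairs can be ranked in electronic energy, and in free energy the ranking is unchanged in 100, reversed in none and lost, as too close, in 7; this pair was itself counted.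

For one more pair from the class, the difference in electronic energy serves as the estimate in free energy, to within 0.9 kcal/mol eight times out of ten; the lower member stays the lower in 100 of 107 pairs that can be ranked; single reaction energies are shifted at least twice as much, 2.7 kcal/mol against 0.3 kcal/mol in the median; agreement between the two settings is counted; the accuracy of the harmonic treatment is a separate matter.

In this pair the difference changes by 0.1 kcal/mol, within the rule's 0.9 kcal/mol; the ranking is the same both times: the 3-chlorophenyl member lies lower in electronic energy and in free energy.

How often such an estimate holds was counted on some computed cases of the class; for further cases it may hold less often.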